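`c1ccccc1-c1c[c:3](c(=[O:1])n(Cc2ccc(F)cc2)c1C)[NH:5][C:7]([CH:4]1CCCCCC1)=[O:6]`

The part that moves is the bond C7-N5, which joins the amide carbonyl carbon to its nitrogen in this molecule: `c1ccccc1-c1c[c:3](c(=[O:1])n(Cc2ccc(F)cc2)c1C)[NH:5][C:7]([CH:4]1CCCCCC1)=[O:6]`. What happens here is a turn about the carbon-nitrogen bond of an N-aryl amide. On the carbon side of that bond sit O6 and C4, and C4 is a member of a seven-membered saturated carbon ring. On the nitrogen side sit H5 and C3, and C3 belongs to a six-membered pyridinone ring, whose carbonyl oxygen O1 stands on the neighbouring ring carbon. That ring also carries a methyl group and a phenyl group, and its nitrogen bears a benzyl group with fluorine at the para position. Each end of the moving bond thus leads to a ring, one saturated and one carrying a carbonyl group. The source of both energies and geometries is the neural network potential OrbMol v2.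

The drawing leaves several matters open. Which group faces O6 at each end of the motion? Does the bond C7-N5 stretch on the way up, and does N5 stay planar? What becomes of the contact between H5 and the ring oxygen O1? What does the passage cost?

C3 and H5 trade places: C3 is on the side of O6 at the outset, H5 at the finish. The torsion angle O6-C7-N5-H5 reads 51° at the top, against about 180° at the outset and about -10° at the finish. At the outset the dihedral angle O6-C7-N5-C3 is about 5°, at the top -75°, at the finish about -160°. At the top C3 and H5 straddle the carbonyl plane and lean toward O6. The group joined through C3-N5 turns as well.

The bonds around the carbonyl carbon and the angles at the nitrogen give the shape at the three points. C7-N5 is 1.47 Å at the top, against 1.37 Å at the outset and 1.38 Å at the finish. C7-O6 stands at 1.20 Å at the top, against 1.22 Å at the outset and 1.21 Å at the finish. C7-C4 moves from 1.53 Å through 1.51 Å at the top to 1.52 Å. At the outset the sum of the three bond angles at N5 is 360°, at the top about 335°, at the finish 353°. OrbMol v2 was fitted to ωB97M-V with def2-TZVPD. The contact H5···O1 is 2.1 Å at the outset, 3.7 Å at the top and 3.2 Å at the finish.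

The energies complete the account. The scale is gas-phase electronic energy, from the starting minimum, except where stated. The passage from the first minimum to the saddle point takes an 18.0 kcal/mol barrier in electronic energy and a barrier of 18.1 kcal/mol in free energy (298 K, one atmosphere, low modes after Grimme). The path was traced from one initial conformer. Counted from the start, the final form is 7.4 kcal/mol higher in electronic energy. The free energy of the step at 298 K comes to 7.2 kcal/mol. The profile also carries a return barrier of 10.6 kcal/mol in electronic energy. Just one of the two ways over the top was computed.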